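Let us start with what the forecaster has on the board: the structures, the bonds that change, the level and the medium. It has no number from the calculation. We write the step out: `c1coc([C@@H:5]([CH:4]=[CH2:1])[S:9][C:6]#[N:3])c1>>c1coc(/[CH:5]=[CH:4]\[CH2:1][N:3]=[C:6]=[S:9])c1`

As drawn, from left to right, this step is a [3,3]-sigmatropic rearrangement of an allylic cyanate or thiocyanate to an isocyanate or isothiocyanate.

Let us read the left side. The five-membered furan ring is attached to C5, and C5 is a stereocentre carrying a hydrogen, the furan ring, S9 and the alkene carbon C4. C4 is double-bonded to the terminal carbon C1. S9 is single-bonded to C6, and C6 is triple-bonded to N3. On the right side, C1 is a methylene end attached to N3, and the chain N3, C6, S9 is cumulated. The stereocentre at C5 is gone.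

So N3-C1 forms and S9-C5 breaks. C5-C4 rises to a double bond, and C4-C1 drops to a single bond. C6-S9 rises to a double bond, and the triple bond N3-C6 becomes a double bond. The atoms C5, S9, C6, N3, C1 and C4 form a ring of six atoms at the transition state.

From these structures the forecaster reasoned that the sulfur would leave with its electron pair. It expected partial positive character on the allyl fragment, and it expected the nitrogen to reach for C1 as a weak nucleophile. The furan ring should spread the charge building at C5, and that should bring the barrier down. The forecaster expected the new double bond to conjugate with the furan ring in the product, and it reasoned that such a step should reach its transition state early. The forecaster pictured a dissociative transition state with S9-C5 stretched and N3-C1 still long. It assumed that the stabilization would come from the allyl fragment bearing the furan ring rather than from the new bond.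

Now we turn to the calculation and take the breaking bond. We begin with S9-C5 measuring 1.91 Å at the reactant end of the path. The next stop on the path has S9-C5 measuring 2.74 Å at the transition state. The forecast of 2.50 Å for S9-C5 proved 0.24 Å too short. On the other side of the ring we have N3-C1 measuring 2.31 Å. The forecast of 2.30 Å for N3-C1 proved 0.01 Å too short, which counts as a hit. The finished new bond comes to N3-C1 measuring 1.44 Å at the product end of the path.

Distances alone leave us short of a measure of bonding, so we bring one in. By bond order is meant the Wiberg bond order in the IAO basis, by charge the IAO charge, at B3LYP-D3(BJ)/def2-SVP. The two bonds at the centre of the drawing carry a bond order of 0.21 for N3-C1 at the transition state and a bond order of 0.24 for S9-C5. The thiocyanate unit shows a bond order of 1.48 for C6-S9 and a bond order of 2.45 for N3-C6. The allyl unit shows a bond order of 1.39 for C5-C4 and a bond order of 1.53 for C4-C1. Put as progress, N3-C1 has made 22% of its change in bond order, and S9-C5 has made 73% of its change in bond order. On average the two forming and breaking bonds stand at 47% of their change in bond order. As to where the transition state sits on the path, the blind forecast that the transition state would be early does not hold: the transition state is central. S9-C5 is further along than N3-C1 at the transition state. The path runs in one stage.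

That leaves the energies on the board. The level is ωB97M-V/def2-TZVP//B3LYP-D3(BJ)/def2-SVP in the gas phase, the energies are given in enthalpy and a barrier is counted from the minimum at the reactant end of the path, unless something else is named. For the whole step the calculation has a reaction energy of -8.4 kcal/mol at ωB97M-V/def2-TZVP//B3LYP-D3(BJ)/def2-SVP in the gas phase, in enthalpy, between the minima at the two ends of the path. Now the climb itself. The barrier in enthalpy above the minimum at the reactant end of the path in the gas phase, always with the saddle point and the minima on both sides as optimised at B3LYP-D3(BJ)/def2-SVP, comes to 9.5 kcal/mol at B3LYP-D3(BJ)/def2-SVP, 8.2 kcal/mol at B3LYP-D3(BJ)/6-31G(d), 18.5 kcal/mol at M06-2X/6-31G(d), 13.6 kcal/mol at PBE0-D3(BJ)/def2-SVP and 20.9 kcal/mol at ωB97M-V/def2-TZVP. The blind forecast of 23.0 kcal/mol for the barrier in enthalpy above the minimum at the reactant end of the path at ωB97M-V/def2-TZVP//B3LYP-D3(BJ)/def2-SVP in the gas phase proved 2.1 kcal/mol too high.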